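`COC(=O)C[CH2:1][S:8][S@:5](C(C)(C)C)=[O:7]`

What does this thiosulfinate break into, and which bonds change on the way?

Start with the groups at the reacting atoms of the molecule on the left of the drawing: S5 carries a tert-butyl group and O7, while C1 carries H1 and stands next to a methylene group that bears the methyl ester group. The step as drawn, with its labels, is `COC(=O)C[CH2:1][S:8][S@:5](C(C)(C)C)=[O:7]>>COC(=O)C[CH:1]=[S:8].CC(C)(C)[S:5][OH:7]`. The step drawn here, read from left to right, is a syn elimination of a thiosulfinate over five centres, giving a thiocarbonyl compound and a sulfenic acid.

The left side is one molecule, `COC(=O)C[CH2:1][S:8][S@@:5](=[O:7])C(C)(C)C`, a chain with the methyl ester group at one end and the tert-butyl group at the other, and with S8 bonded to both C1 and S5. The right side holds two molecules. One is the thiocarbonyl compound `COC(=O)C[CH:1]=[S:8]`, in which C1 bears one hydrogen, the methylene group and S8, and S8 has C1 as its sole partner. The other is the sulfenic acid `CC(C)(C)[S:5][OH:7]`, in which S5 bears the tert-butyl group and O7, and O7 bears the former H1. H1 passes from C1 to O7: the H1-O7 bond forms and the H1-C1 bond breaks. The S8-S5 bond breaks as well. C1-S8 rises to a double bond, and S5-O7 drops to a single bond.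

The geometries come from B3LYP-D3(BJ)/def2-SVP and stay the same at both levels; all energies are electronic energies in the gas phase; a reaction energy is the difference between the separate, relaxed molecules of the two sides. This step's reaction energy reads 20.3 kcal/mol at B3LYP-D3(BJ)/def2-SVP and 25.2 kcal/mol at B3LYP-D3(BJ)/def2-TZVP; the shift is +4.9 kcal/mol. For this class (96 counted steps), the shift has a median of +7.0 kcal/mol, eight of ten from +5.5 kcal/mol to +8.2 kcal/mol; among those counted, this step lies under that span. As to a further step of the class, the reaction energy at B3LYP-D3(BJ)/def2-TZVP is estimated as the one at B3LYP-D3(BJ)/def2-SVP plus 7.0 kcal/mol, allowing 1.5 kcal/mol (how far that span reaches from its median); such a margin covers the move from one level to the other and says nothing of the error left at the second. On this step: 20.3 kcal/mol plus 7.0 kcal/mol gives 27.3 kcal/mol, where B3LYP-D3(BJ)/def2-TZVP gives 25.2 kcal/mol; the difference, 2.1 kcal/mol, is outside the margin; without the median shift the two values lie 4.9 kcal/mol apart.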